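`C[Si](C)(C)O[CH2:9][C:2][N:8](C)C`

The bonds to make and break, H9-C2 and H9-C9, stand in this drawing: `C[Si](C)(C)O[CH2:9][C:2][N:8](C)C>>C[Si](C)(C)O/[CH:9]=[CH:2]/[N:8](C)C`. As drawn, from left to right, this step is a 1,2-shift of hydrogen in a singlet carbene.

The molecule on the left is an open chain, and it reads in order from silicon to oxygen, then C9, C2 and N8. C2 is the carbene carbon. As drawn it has two neighbours, C9 and N8, and it carries no hydrogen. N8 is the nitrogen of a dimethylamino group, so the carbene carbon has a nitrogen directly on it. C9 is a methylene carbon. It carries C2, an oxygen and two hydrogens, and H9 is the one of these two that moves. The oxygen on C9 bears a trimethylsilyl group, with three methyl groups on the silicon. The drawing has no ring and no formal charge on either side of the arrow.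

H9 is the atom that changes partners. On the left it is bonded to C9, the neighbour of the carbene carbon. The H9-C9 bond breaks and the H9-C2 bond forms, and that one hydrogen is the only atom that changes its place in the drawing. The second hydrogen on C9 stays where it is. So do the carbon-oxygen bond at C9, the oxygen-silicon bond, and the two methyl groups on N8. One bond forms and one breaks, and the carbon skeleton of the chain keeps its order of atoms.

The product on the right is an alkene, in which C9-C2 rises to a double bond. C9 now bears the oxygen and one hydrogen, and C2 bears N8 and the former H9.

Counted from the reactant at its lowest located minimum; in this class one molecule passes through the saddle point; all at B3LYP-D3(BJ)/def2-SVP, geometries and harmonic frequencies too, as an ideal gas at 298.15 K and 1 atm. From electronic to Gibbs free energy a barrier adds three changes: zero-point energy, thermal enthalpy, and entropy times minus the temperature. A correction of -1.6 kcal/mol leads from 26.0 kcal/mol in electronic energy to 24.4 kcal/mol in free energy. Four in five of 117 counted reactions of the class show a correction from -2.6 kcal/mol to -0.8 kcal/mol, median -1.6 kcal/mol; here it lies inside that range. A margin of 1.0 kcal/mol around the electronic barrier less 1.6 kcal/mol took in at least four in five of these reactions: keep it for a further reaction. Here: 26.0 kcal/mol less 1.6 kcal/mol leaves 24.4 kcal/mol, against 24.4 kcal/mol computed: 0.0 kcal/mol apart, inside the margin.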